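One partner, `c1ccc([C:8]#[N+:1][CH2-:3])cc1`, carries a phenyl group on C8. C8 is joined by a triple bond to N1, which bears the formal positive charge, and N1 is joined to C3, a methylene end with the formal negative charge. The other partner, `C[C@@H](Br)[CH:4]=[O:6]`, has C4 double-bonded to O6, with one hydrogen on C4. Next to C4 stands a stereocentre that bears a bromine atom and a methyl group. The reaction as drawn is `c1ccc([C:8]#[N+:1][CH2-:3])cc1.C[C@@H](Br)[CH:4]=[O:6]>>C[C@@H](Br)[C@@H:4]1[C:8](c2ccccc2)=[N:1][CH2:3][O:6]1`.

The step drawn here, read from left to right, is a 1,3-dipolar cycloaddition of a nitrile ylide to a carbonyl group.

Two bonds form, C8-C4 and C3-O6, while C4-O6 drops to a single bond and C8-N1 drops to a double bond. C8 and C3 come from the ylide, C4 and O6 from the carbonyl group, and N1 stands between C8 and C3. The product as drawn holds a five-membered ring. That ring contains one oxygen and one nitrogen. Going round it, the atoms run C4, C8, N1, C3, O6. The carbon with the bromine atom stays outside the ring, as a substituent on C4, and C4 is a new stereocentre in the drawing.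

Barriers are counted from the complex of the two partners; unless something else is named they are given in electronic energy, in the gas phase, at B3LYP-D3(BJ)/def2-SVP. By bond order is meant the Wiberg bond order in the IAO basis, by charge the IAO charge.

The atoms to look at are C8 and C4 on one side, C3 and O6 on the other. 25% into the stretch of the path in which the bonds change, the electronic energy at B3LYP-D3(BJ)/def2-SVP in the gas phase stands at 2.2 kcal/mol above the complex of the two partners; C8-C4 is 2.30 Å long (bond order 0.23), C3-O6 is 2.71 Å long (0.08).

Where, on the way to the new bonds C8-C4 and C3-O6, does the transition state lie? The transition state comes at 45% of the stretch of the path in which the bonds change.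

How high is the barrier to closing C8-C4 and C3-O6? The calculation gives a barrier of 3.2 kcal/mol in electronic energy above the complex of the two partners at B3LYP-D3(BJ)/def2-SVP in the gas phase. Beside it stands a barrier of 3.3 kcal/mol in electronic energy above the complex of the two partners at ωB97M-V/def2-TZVP//B3LYP-D3(BJ)/def2-SVP in the gas phase.

How far have the two forming bonds come at the transition state? The two forming bonds have made 26% of their change in bond order at the transition state, on average: by that measure (under 40% early, over 60% late) it is early; where it lies on the way, in per cent of the stretch, is another measure.

Which of the two, C8-C4 or C3-O6, has come further there? At the transition state, C8-C4 is further along than C3-O6.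

Do C8-C4 and C3-O6 change together or one after the other? Along the path C3-O6 lags behind C8-C4. The path runs in one stage.

At which places in the stretch do C8-C4 and C3-O6 reach the middle of their change? C8-C4 is half changed at 54% of the stretch of the path in which the bonds change, and C3-O6 is half changed at 71% of that stretch.

Once more the bonds to read are C8-C4 and C3-O6. 98% into the stretch of the path in which the bonds change, the electronic energy at B3LYP-D3(BJ)/def2-SVP in the gas phase stands at 38.1 kcal/mol below the complex of the two partners; C8-C4 is 1.61 Å long (bond order 0.94), C3-O6 is 1.59 Å long (0.85).

At 98% of that stretch the path is not yet at its end: the energy there lies 10.2 kcal/mol above the minimum at the product end of the path. The step has a reaction energy of -48.3 kcal/mol in electronic energy between the minima at the two ends of the path at B3LYP-D3(BJ)/def2-SVP in the gas phase. For steps of this kind the more reliable ωB97M-V/def2-TZVP puts the reaction energy about 7 kcal/mol lower than B3LYP-D3(BJ)/def2-SVP does, which would make it about -55 kcal/mol for this step.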